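Note to self on the double hydrogen transfer between `[H]/[N:4]=[N:6]/[OH:3]` and `CN(C)[NH:1]O`. The forecaster thought first of a two-handed hydrogen swap. It reasoned that one molecule has a hydroxyl hydrogen to give away and a diazene nitrogen a short way along the chain to take a hydrogen back. It reasoned that the other molecule could do both jobs at a single nitrogen, accepting with its lone pair and donating the hydrogen it carries.

Names before going on: partner A is `[H]/[N:4]=[N:6]/[OH:3]`, which bears O3, N4, N6 and H3, and partner B is `CN(C)[NH:1]O`, which bears N1 and H1. From the drawn structures, N1-H3 forms and N4-H1 forms, while H3-O3 breaks and N1-H1 breaks. The reacting atoms N1, H3, O3, N6, N4 and H1 make a ring of six atoms at the transition state. Partner B comes out with the same connectivity as it went in, only carrying a different hydrogen on N1.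

Now the rest of the forecast. The forecaster reasoned that the dimethylamino group pushes electron density toward N1 and makes it a good acceptor for the hydroxyl hydrogen, while the hydroxyl on N1 was thought to temper that somewhat. H3 was therefore expected to run ahead, so its new bond to N1 should already be short at the saddle point. H1 was expected to trail because the forecaster judged the bond it leaves to be the less acidic one, so its distance to N4 should still be long. For the barrier the forecaster reasoned from what cyclic double transfers of this ring size usually cost in the gas phase, and it thought that a good acceptor nitrogen and a somewhat favourable overall change should place this case toward the bottom of that range. With one hydrogen advanced and the other only partly moved, the forecaster concluded that the transition state should count as central.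

On to the optimised saddle point, geometry before energies. For the hydrogen arriving from oxygen, the structure has N1-H3 at 1.09 Å at the transition state, and the forecast of 1.15 Å for N1-H3 was 0.06 Å too long, which counts as a hit. The bond it leaves is stretched: the calculation finds H3-O3 at 1.59 Å. The other hydrogen sits with N1-H1 at 1.17 Å on one side and N4-H1 at 1.48 Å on the other. About that second distance: the forecast of 1.35 Å for N4-H1 was 0.13 Å too short, which counts as a hit.

How far has each bond come? A convention for this part: bond orders are Wiberg bond orders in the IAO basis and charges are IAO charges, at B3LYP-D3(BJ)/def2-SVP. For the H3 pair, H3-O3 has covered 76% of the way to its product bond order at the transition state, and N1-H3 has covered 74% of the way to its product bond order. For the H1 pair, N1-H1 has covered 40% of the way to its product bond order, and N4-H1 has covered 40% of the way to its product bond order. Averaging is done for me: on average the four forming and breaking bonds stand at 58% of their change in bond order. The blind forecast that the transition state would be central holds: the transition state is central.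

Two side notes worth keeping. The motion at the saddle point has a single imaginary frequency of 664i cm-1, and of the stretching of the four forming and breaking bonds in the imaginary mode, N4-H1 makes up 54%. Charge moves between the molecules as well: partner A has taken up 0.27 e of charge at the transition state.

Finally the energy. Convention for what comes next: the level is ωB97M-V/def2-TZVP//B3LYP-D3(BJ)/def2-SVP in the gas phase and the energies are given in electronic energy, unless something else is named; a barrier is counted from the separated molecules. The climb comes out as a 10.4 kcal/mol barrier in electronic energy above the separated molecules at ωB97M-V/def2-TZVP//B3LYP-D3(BJ)/def2-SVP in the gas phase. The blind forecast of 18.0 kcal/mol for the barrier in electronic energy above the separated molecules at ωB97M-V/def2-TZVP//B3LYP-D3(BJ)/def2-SVP in the gas phase was 7.6 kcal/mol too high.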